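In the step `COC(=O)[C@@]1(CO)C[C@:1]2(C)[N:3]=[N:2][C@H:7]1[N:9]=[N:4]2>>COC(=O)[C@@]1(CO)C[C:1](C)=[N:3][N:2]=[CH:7]1.[N:9]#[N:4]`, the bridgehead carbon C1 carries a methyl group and is bonded to a ring methylene group, and the other bridgehead carbon, C7, carries one hydrogen and is bonded to a quaternary ring carbon. This quaternary carbon, which has no label, bears a methyl ester group and a hydroxymethyl group, and the methylene group links it to C1.

As drawn, from left to right, this step is a retro-Diels-Alder loss of dinitrogen from the bicyclic adduct of an azine and an alkene.

The reactant, `COC(=O)[C@@]1(CO)C[C@:1]2(C)[N:3]=[N:2][C@H:7]1[N:9]=[N:4]2`, has three bridges of two atoms each between C1 and C7. One bridge is the methylene carbon with the quaternary carbon; the second is N3 and N2, joined by a double bond; the third is N4 and N9, also joined by a double bond. N3 and N4 stand on C1, while N2 and N9 stand on C7. Any two of the bridges, with C1 and C7, close a six-membered ring.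

Two bonds break in this step: C1-N4 and N9-C7. They are the two links of one nitrogen bridge to the bridgeheads, so N4 and N9 leave as one molecule, dinitrogen, `[N:9]#[N:4]`. N4-N9 rises to a triple bond. The two breaking bonds differ as drawn at their carbon ends: C1-N4 ends at a carbon that carries a methyl group, and N9-C7 ends at a carbon that carries a hydrogen, directly beside the carbon holding the ester and hydroxymethyl groups.

The remaining atoms form the second product, `COC(=O)[C@]1(CO)[CH:7]=[N:2][N:3]=[C:1](C)C1`, a six-membered ring of C1, N3, N2, C7, the quaternary carbon and the methylene carbon. C1-N3 rises to a double bond. C7-N2 rises to a double bond. N2-N3 drops to a single bond. The ring thus holds two carbon-nitrogen double bonds linked through N2-N3. C1 keeps its methyl group and C7 its hydrogen, and each of these two carbons is bonded to three atoms in the product. The methyl ester and hydroxymethyl groups stay on the quaternary carbon, which remains a stereocentre in the product, whereas C1 and C7 are stereocentres in the reactant alone.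

How far a bond has come means the share that it has made of its change in Wiberg bond order between the path's two ends; energies are electronic, at B3LYP-D3(BJ)/def2-SVP, in the gas phase, counted from the minimum at the reactant end of the path. This step's barrier is 8.8 kcal/mol and its reaction energy -34.1 kcal/mol. The saddle point has C1-N4 at 1.83 Å (bond order 0.54) and N9-C7 at 1.78 Å (bond order 0.59). There the two breaking bonds have come 41% of their way on the mean; in its class, 376 steps computed alike, the median is 39% and eight of ten lie between 36% and 42%: this step lies at the upper edge of that span, within a point of its end. Cut in two at their median reaction energy, -35.3 kcal/mol, these steps stand so: the more downhill half has its saddle points at a median of 38%, the other half at 39%: within a point of each other: in this class the two halves do not part; this step is of the less downhill half. Its class beside two others computed alike, in the order of their median reaction energies; each gives that median and the median of how far the bonds have come at the saddle points: this step's own class, 376 steps: -35.3 kcal/mol, 39%; 179 steps of the kind a [4+2] cycloaddition of an alpha-oxoketene with a carbonyl compound to a 1,3-dioxin-4-one: -23.6 kcal/mol, 23%; 421 steps of the kind an azide-tetrazole ring closure: +1.0 kcal/mol, 36%. A next step of this step's class has 3 points to allow for around the class's median: eight of ten or more of its steps keep within that. At the more reliable ωB97M-V/def2-TZVP the median reaction energy for the azide-tetrazole ring closure would be about -5 kcal/mol in place of +1.0 kcal/mol, so over half of the steps counted for it are downhill, not uphill.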